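The frontier orbitals of the two molecules in `C[C:6]1=[N+:5]([O-:9])CCC1.C[C:1](C)=[S:4]>>C[C@:6]12CCC[N:5]1[O:9][C:1](C)(C)[S:4]2` open the analysis, and partner A is `C[C:6]1=[N+:5]([O-:9])CCC1`, which bears N5, C6 and O9, and partner B is `C[C:1](C)=[S:4]`, which bears C1 and S4. The calculation places the HOMO of partner A at -5.5 eV at B3LYP-D3(BJ)/def2-SVP and the LUMO of partner A at -0.2 eV at B3LYP-D3(BJ)/def2-SVP. Beside these stand the HOMO of partner B at -5.8 eV at B3LYP-D3(BJ)/def2-SVP and the LUMO of partner B at -1.9 eV at B3LYP-D3(BJ)/def2-SVP. Which pairing of a filled with an empty orbital lies closer? The gap from the HOMO of partner B to the LUMO of partner A at B3LYP-D3(BJ)/def2-SVP, 5.6 eV, is larger than the gap from the HOMO of partner A to the LUMO of partner B at B3LYP-D3(BJ)/def2-SVP, 3.6 eV.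

The step drawn here, read from left to right, is a 1,3-dipolar cycloaddition of a nitrone to a thiocarbonyl group.

The drawn structures give the atoms involved. In partner A, C6 carries a methyl group and a double bond to N5; N5 bears a formal positive charge and O9 a formal negative charge. N5 and C6 both belong to a five-membered ring. In partner B, C1 carries two methyl groups and a double bond to S4. Two bonds form, C6-S4 and O9-C1, closing a ring through C6, S4, C1, O9 and N5 in the product `C[C:1]1(C)[O:9][N:5]2CCC[C@:6]2(C)[S:4]1`. C6-N5 drops to a single bond, and S4-C1 drops to a single bond.

What does the structure at the saddle point look like? The optimised transition state has C6-S4 at 2.51 Å and O9-C1 at 1.91 Å at the transition state. For comparison, the product has C6-S4 at 1.90 Å at the product end of the path and O9-C1 at 1.46 Å. The bond orders are of Wiberg's kind, in the IAO basis and the charges are IAO charges, at B3LYP-D3(BJ)/def2-SVP. How far has each new bond come? C6-S4 has made 36% of its change in bond order at the transition state, and O9-C1 has made 50% of its change in bond order. The two forming bonds have made 43% of their change in bond order on average. What remains of the two drawn double bonds? The same structure has C6-N5 with a bond order of 1.38 and S4-C1 with a bond order of 1.35. Where does this point lie on the path? The path runs in one stage, and the saddle point is central.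

Which partner gives electrons on the way to this point? Partner A has given up 0.17 e of charge at the transition state, and partner B has taken up 0.17 e of charge at the transition state. The oxygen of partner A starts with -0.55 e on O9 at the reactant end of the path and arrives at -0.41 e on O9 at the transition state. The sulfur of partner B starts with -0.14 e on S4 at the reactant end of the path and arrives at -0.26 e on S4 at the transition state.

What does it cost to bend each partner into shape? Unless the sentence names something else, read every energy as electronic energy at ωB97M-V/def2-TZVP on geometries from B3LYP-D3(BJ)/def2-SVP in the gas phase and every barrier as measured from the complex of the two partners. The electronic distortion energy of partner A at B3LYP-D3(BJ)/def2-SVP in the gas phase, 12.9 kcal/mol, is larger than that of partner B, 11.7 kcal/mol. Against this cost stands an electronic interaction energy of -31.8 kcal/mol between the two distorted partners at the transition state at B3LYP-D3(BJ)/def2-SVP in the gas phase.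

How high is the step, and where does it end? The climb from the complex comes out as a barrier of 6.9 kcal/mol in electronic energy above the complex of the two partners at ωB97M-V/def2-TZVP//B3LYP-D3(BJ)/def2-SVP in the gas phase. The end of the step lies at a -15.6 kcal/mol reaction energy in electronic energy between the minima at the two ends of the path at ωB97M-V/def2-TZVP//B3LYP-D3(BJ)/def2-SVP in the gas phase.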